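Let us begin with what the forecaster can see, which is the drawing on our board: `CC[CH:3]=[N+:2]=[N-:1].FC(F)(F)[C:7]#[C:9]C(F)(F)F>>CC[C@@H:3]1[N:2]=[N:1][C:9](C(F)(F)F)=[C:7]1C(F)(F)F`. What it cannot see is any number from the calculation, so every energy and every length stays hidden from it. We can read the drawing along with it. Two bonds must form, C3-C7 and N1-C9, and they close a ring of five atoms: C3, N2, N1, C9 and C7. The ethyl group sits on C3, and each of the alkyne carbons C7 and C9 carries a trifluoromethyl group. In the product, C3-N2 has dropped to a single bond, and C7-C9 is drawn double where the alkyne has it triple.

The step drawn here, read from left to right, is a 1,3-dipolar cycloaddition of a diazo compound to an alkyne.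

Partner A is `CC[CH:3]=[N+:2]=[N-:1]`, which bears N1, N2 and C3, and partner B is `FC(F)(F)[C:7]#[C:9]C(F)(F)F`, which bears C7 and C9.

Now we follow the forecaster's reasoning. The forecaster reasoned that the diazo compound would act as a nucleophile through C3. The forecaster reasoned that the two trifluoromethyl groups would make both alkyne carbons electrophilic. It reasoned that the main flow of electrons would run from C3 into the alkyne. It expected C3-C7 to be the shorter forming bond at the transition state, with N1-C9 somewhat longer. The forecaster judged the pairing well matched and expected the two partners to react with ease. The forecaster reasoned that forming two new sigma bonds should make the step strongly exothermic, and that such a step should have an early transition state with both forming bonds still long.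

We now uncover the calculation, one item at a time. The path runs in one stage, and the saddle point carries a single imaginary frequency of 275i cm-1. How far apart are the reacting ends there? Taking the two forming bonds one at a time, the optimised structure has C3-C7 at 2.32 Å at the transition state. The forecast of 2.25 Å for C3-C7 proved 0.07 Å too short, which counts as a hit. The other forming bond appears as N1-C9 at 2.39 Å. The forecast of 2.55 Å for N1-C9 proved 0.16 Å too long. For scale, the path ends with C3-C7 at 1.50 Å at the product end of the path and N1-C9 at 1.43 Å.

Lengths are one measure, and electron sharing is another, so we write up the convention for it. The charges are IAO charges and the bond orders are of Wiberg's kind, in the IAO basis, at B3LYP-D3(BJ)/def2-SVP. The forming bonds appear as C3-C7 with a bond order of 0.25 at the transition state and N1-C9 with a bond order of 0.20. The bonds already drawn in the partners stand at C3-N2 with a bond order of 1.34, C7-C9 with a bond order of 2.52 and N2-N1 with a bond order of 2.33. How far have the new bonds come? C3-C7 has covered 24% of the way to its product bond order, and N1-C9 has covered 17% of the way to its product bond order. The two forming bonds have made 20% of their change in bond order on average, and the calculation assigns a synchronicity of 0.83 at the transition state. The blind forecast that the transition state would be early holds: this is an early transition state.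

The carbons that meet come next on the board. On the diazo side the path starts from a charge of -0.24 e on C3 at the reactant end of the path and reaches a charge of -0.14 e on C3 at the transition state. On the alkyne side it starts from a charge of -0.06 e on C7 at the reactant end of the path and reaches a charge of -0.11 e on C7 at the transition state.

Now we turn to the energies. The setting, unless another is named: electronic energy, ωB97M-V/def2-TZVP//B3LYP-D3(BJ)/def2-SVP, the gas phase, with a barrier measured from the complex of the two partners. What does it cost to bend each partner into shape? The electronic distortion energy of partner A at B3LYP-D3(BJ)/def2-SVP in the gas phase, 10.2 kcal/mol, and that of partner B, 9.8 kcal/mol, are about the same. Set beside these stands an electronic interaction energy of -21.9 kcal/mol between the two distorted partners at the transition state at B3LYP-D3(BJ)/def2-SVP in the gas phase. For the step as a whole, the calculation arrives at a reaction energy that comes to -61.7 kcal/mol in electronic energy between the minima at the two ends of the path at ωB97M-V/def2-TZVP//B3LYP-D3(BJ)/def2-SVP in the gas phase. What remains on our board is the height of the saddle point, and for that we write down a barrier that comes to 6.8 kcal/mol in electronic energy above the complex of the two partners at ωB97M-V/def2-TZVP//B3LYP-D3(BJ)/def2-SVP in the gas phase. The blind forecast of 13.0 kcal/mol for the barrier in electronic energy above the complex of the two partners at ωB97M-V/def2-TZVP//B3LYP-D3(BJ)/def2-SVP in the gas phase proved 6.2 kcal/mol too high.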